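In `C[C:2](=[O:9])[CH:7]=[C:4]=[O:3]`, the ketene carbon C4 carries O3 and is joined through C7 to C2, and C2 bears a methyl group and the acyl oxygen O9. In `C[C:6](c1cccc(C(F)(F)F)c1)=[O:1]`, the carbonyl carbon C6 bears O1, a methyl group and an aryl ring with a trifluoromethyl group in the meta position. The reaction as drawn is `C[C:2](=[O:9])[CH:7]=[C:4]=[O:3].C[C:6](c1cccc(C(F)(F)F)c1)=[O:1]>>C[C:2]1=[CH:7][C:4](=[O:3])[O:1][C@:6](C)(c2cccc(C(F)(F)F)c2)[O:9]1`. As drawn, from left to right, this step is a [4+2] cycloaddition of an alpha-oxoketene with a carbonyl compound to a 1,3-dioxin-4-one. O9-C6 forms and C4-O1 forms. C2-C7 rises to a double bond, O9-C2 drops to a single bond, C7-C4 drops to a single bond, and C6-O1 drops to a single bond. The product `CC1=CC(=O)O[C@](C)(c2cccc(C(F)(F)F)c2)O1` holds a ring of six atoms.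

The forecaster reasoned that the cumulated carbonyl would make C4 strongly electrophilic and that O9 would be the nucleophilic end. The trifluoromethyl group should make C6 more electrophilic toward O9 and O1 a weaker nucleophile toward C4. The forecaster expected the aryl ring to rotate out of conjugation on the way to a tetrahedral C6. A further cost was expected at the quaternary centre. The forecaster concluded that the barrier should lie somewhat above that of a small aliphatic ketone. The forecaster reasoned that exchanging two pi bonds for two new single bonds and a lactone should make the step clearly downhill. Lost aryl conjugation and the quaternary carbon should temper that gain.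

For all that comes next, energies are given in electronic energy at ωB97M-V/def2-TZVP//B3LYP-D3(BJ)/def2-SVP in the gas phase, unless something else is named, and a barrier is counted from the separated molecules. The calculation finds a barrier of 3.7 kcal/mol in electronic energy above the separated molecules at ωB97M-V/def2-TZVP//B3LYP-D3(BJ)/def2-SVP in the gas phase. On the height of the climb, the blind forecast of 16.0 kcal/mol for the barrier in electronic energy above the separated molecules at ωB97M-V/def2-TZVP//B3LYP-D3(BJ)/def2-SVP in the gas phase came out 12.3 kcal/mol too high.

Zero-point energy is the vibrational energy that a molecule keeps even in its lowest state. With that term included, the saddle point stands at a barrier of 4.9 kcal/mol in electronic energy with zero-point energy above the separated molecules at ωB97M-V/def2-TZVP//B3LYP-D3(BJ)/def2-SVP in the gas phase. Enthalpy gives a barrier of 4.5 kcal/mol in enthalpy above the separated molecules at ωB97M-V/def2-TZVP//B3LYP-D3(BJ)/def2-SVP in the gas phase. The harmonic treatment of free energy yields a barrier of 17.4 kcal/mol in free energy (harmonic, 1 atm) above the separated molecules at ωB97M-V/def2-TZVP//B3LYP-D3(BJ)/def2-SVP in the gas phase. Grimme's treatment of the low modes gives a barrier of 18.8 kcal/mol in free energy (low modes after Grimme, 1 atm) above the separated molecules at ωB97M-V/def2-TZVP//B3LYP-D3(BJ)/def2-SVP in the gas phase. The standard state comes in next, with a barrier of 15.5 kcal/mol in free energy (harmonic, 1 M) above the separated molecules at ωB97M-V/def2-TZVP//B3LYP-D3(BJ)/def2-SVP in the gas phase. Its counterpart for the low modes is a barrier of 16.9 kcal/mol in free energy (low modes after Grimme, 1 M) above the separated molecules at ωB97M-V/def2-TZVP//B3LYP-D3(BJ)/def2-SVP in the gas phase.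

Beside these numbers stands a barrier of 11.6 kcal/mol in electronic energy above the complex of the two partners at ωB97M-V/def2-TZVP//B3LYP-D3(BJ)/def2-SVP in the gas phase. The same saddle point also shows a barrier of 13.0 kcal/mol in free energy (low modes after Grimme, 1 atm) above the complex of the two partners at ωB97M-V/def2-TZVP//B3LYP-D3(BJ)/def2-SVP in the gas phase.

The step ends at the product. The two sides have a reaction energy in electronic energy between the separate, relaxed molecules of the two sides at ωB97M-V/def2-TZVP//B3LYP-D3(BJ)/def2-SVP in the gas phase that comes to -29.0 kcal/mol. The blind forecast of -17.0 kcal/mol for the reaction energy in electronic energy between the separate, relaxed molecules of the two sides at ωB97M-V/def2-TZVP//B3LYP-D3(BJ)/def2-SVP in the gas phase came out 12.0 kcal/mol too high. The path has a reaction energy in electronic energy between the minima at the two ends of the path at ωB97M-V/def2-TZVP//B3LYP-D3(BJ)/def2-SVP in the gas phase that comes to -21.1 kcal/mol. The geometry level shows a reaction energy in electronic energy between the minima at the two ends of the path at B3LYP-D3(BJ)/def2-SVP in the gas phase that comes to -18.2 kcal/mol.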